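On seeing `CCOc1ccc[n:3]c1.C1CC1[CH2:9][Br:5]>>CCOc1ccc[n+:3]([CH2:9]C2CC2)c1.[Br-:5]`, the forecaster pictured N3 attacking C9 from the side opposite Br5.

The step drawn here, read from left to right, is a Menshutkin-type alkylation of an azine at nitrogen by an alkyl halide.

Partner A is `CCOc1ccc[n:3]c1`, which bears N3, and partner B is `[Br:5][CH2:9]C1CC1`, which bears Br5 and C9. The six-membered ring of partner A carries N3 and an ethoxy group, and partner B carries a three-membered ring on C9. Two bonds change: N3-C9 forms and C9-Br5 breaks.

How high a barrier should this step have? The forecaster reasoned that charge would be created along the way and that the polar medium would ease the transition state relative to the neutral reactants. It judged that the compact ring at the primary carbon C9 would stand only slightly in the way of the approach. It thought that the bent bonds of that ring might help slightly with positive character developing at C9. Bromide was expected to be a good leaving group. The forecaster argued that the ethoxy group, meta to N3, could not pass its lone pair to the nitrogen. It reasoned that the inductive pull of this group would make N3 marginally less nucleophilic. From these points the forecaster concluded what the barrier would be.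

What should the two changing bonds look like at the saddle point? The forecaster pictured a roughly trigonal-bipyramidal carbon with both partial bonds stretched beyond their equilibrium values. It reasoned that C9-Br5 would start long and would stay the longer of the two.

And what character should the saddle point have? The forecaster reasoned that the polar medium would bring a charge-separated transition state earlier than it would come without that medium. It judged that the transition state would be central rather than late.

What shape does the path take in the calculation? The path has a single stage.

Where do the atoms stand on the forming bond? The optimised structures show an N3-C9 distance of 1.50 Å at the product end of the path and an N3-C9 distance of 2.37 Å at the transition state. The forecast of 2.05 Å for N3-C9 is 0.32 Å shorter than the calculated value.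

Where do they stand on the breaking bond? The calculation has a C9-Br5 distance of 2.01 Å at the reactant end of the path and a C9-Br5 distance of 2.56 Å at the transition state. The forecast of 2.45 Å for C9-Br5 is 0.11 Å shorter than the calculated value and counts as a hit.

How high is the climb to that structure? Unless something else is named, an energy here is an electronic energy at ωB97M-V/def2-TZVP on geometries from B3LYP-D3(BJ)/ma-def2-SVP (with p functions on hydrogen) in a conductor-like polarizable continuum model of acetonitrile, and a barrier is counted from the separated molecules; the geometries were optimised in that medium too. With the saddle point and the minima on both sides kept as optimised at B3LYP-D3(BJ)/ma-def2-SVP (with p functions on hydrogen), the barrier in electronic energy above the separated molecules in a conductor-like polarizable continuum model of acetonitrile comes to 9.4 kcal/mol at B3LYP-D3(BJ)/ma-def2-SVP (with p functions on hydrogen), 16.2 kcal/mol at M06-2X/def2-TZVP, 14.4 kcal/mol at PBE0-D3(BJ)/def2-TZVP, 15.7 kcal/mol at ωB97X-D/def2-TZVP and 15.7 kcal/mol at ωB97M-V/def2-TZVP. The blind forecast of 22.0 kcal/mol for the barrier in electronic energy above the separated molecules at ωB97M-V/def2-TZVP//B3LYP-D3(BJ)/ma-def2-SVP (with p functions on hydrogen) in a conductor-like polarizable continuum model of acetonitrile lies 6.3 kcal/mol over the calculated value.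

What does reaching that shape cost each partner? The electronic distortion energy of partner B at B3LYP-D3(BJ)/ma-def2-SVP (with p functions on hydrogen) in a conductor-like polarizable continuum model of acetonitrile, 14.5 kcal/mol, is larger than that of partner A, 1.4 kcal/mol. Their contact at the saddle point brings an electronic interaction energy of -6.5 kcal/mol between the two distorted partners at the transition state at B3LYP-D3(BJ)/ma-def2-SVP (with p functions on hydrogen) in a conductor-like polarizable continuum model of acetonitrile.

Which pair of frontier orbitals stands closer? The gap from the HOMO of partner A to the LUMO of partner B at B3LYP-D3(BJ)/ma-def2-SVP (with p functions on hydrogen), 6.0 eV, is smaller than the gap from the HOMO of partner B to the LUMO of partner A at B3LYP-D3(BJ)/ma-def2-SVP (with p functions on hydrogen), 6.5 eV.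

What is the balance of the whole step? The computed figure is a reaction energy of -17.0 kcal/mol in electronic energy between the separate, relaxed molecules of the two sides at ωB97M-V/def2-TZVP//B3LYP-D3(BJ)/ma-def2-SVP (with p functions on hydrogen) in a conductor-like polarizable continuum model of acetonitrile.

What kind of saddle point is this, then? By bond order is meant the Wiberg bond order in the IAO basis, by charge the IAO charge, at B3LYP-D3(BJ)/ma-def2-SVP (with p functions on hydrogen). The calculation gives a bond order of 0.21 for N3-C9 at the transition state and a bond order of 0.43 for C9-Br5. N3-C9 has covered 22% of the way to its product bond order, and C9-Br5 has covered 54% of the way to its product bond order. On average the two forming and breaking bonds stand at 38% of their change in bond order. The blind forecast that the transition state would be central does not hold: the transition state is early.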